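`CC(C)(C)OC(=O)[CH:7]=[N+:4]=[N-:3].c1coc([C:9]#[CH:2])n1`

Five atoms make up the ring of reacting atoms at the saddle point of this step, C7, N4, N3, C2 and C9, and the step as drawn is `CC(C)(C)OC(=O)[CH:7]=[N+:4]=[N-:3].c1coc([C:9]#[CH:2])n1>>CC(C)(C)OC(=O)[C@H:7]1[N:4]=[N:3][CH:2]=[C:9]1c1ncco1`.

As drawn, from left to right, this step is a 1,3-dipolar cycloaddition of a diazo compound to an alkyne.

Reading the left side: C7 is the diazo carbon, carrying one hydrogen and the tert-butyl ester group, and it is bonded to N4, which is bonded to the terminal N3. On the alkyne, C2 is the end carbon with its hydrogen, and C9 carries a five-membered ring of carbon, nitrogen and oxygen atoms. Two bonds form, C7-C9 and N3-C2. C7-N4 drops to a single bond. C9-C2 is drawn triple on the left and double on the right. The product holds a new five-membered ring made of those same atoms, with the ester group on C7 and the other ring on C9.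

The saddle point and the minima on both sides were optimised at B3LYP-D3(BJ)/def2-SVP in gas phase, and the frequencies belong to that level too. Every other level in these notes is a single point on those geometries. The carbonyl group on C7 is s-trans at the saddle point, its oxygen on the side of its bond to C7 away from the double bond C7-N4.

Open questions for this one saddle point: how high is the barrier once a level is named, and how far apart do the numbers of these levels lie? What about the reaction energy at the same levels?

For everything below, unless the sentence names something else, read every energy as electronic energy at B3LYP-D3(BJ)/def2-SVP in the gas phase and every barrier as measured from the separated molecules. I take the shifts ahead of the barriers themselves, going through the five other levels one functional after another and one basis set after another.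

Set against B3LYP-D3(BJ)/def2-SVP, B3LYP/6-31G(d)//B3LYP-D3(BJ)/def2-SVP raises the barrier, counted from the separated molecules, by 8.4 kcal/mol; both barriers are in electronic energy in the gas phase. Now the other basis set: set against B3LYP-D3(BJ)/def2-SVP, B3LYP/def2-SVP//B3LYP-D3(BJ)/def2-SVP raises the barrier, counted from the separated molecules, by 9.6 kcal/mol; both barriers are in electronic energy in the gas phase. Then a different functional with a different basis set: set against B3LYP-D3(BJ)/def2-SVP, M06-2X/6-311+G(d,p)//B3LYP-D3(BJ)/def2-SVP raises the barrier, counted from the separated molecules, by 4.3 kcal/mol; both barriers are in electronic energy in the gas phase. Next in line, set against B3LYP-D3(BJ)/def2-SVP, ωB97M-V/def2-TZVP//B3LYP-D3(BJ)/def2-SVP raises the barrier, counted from the separated molecules, by 4.3 kcal/mol; both barriers are in electronic energy in the gas phase. Last of the five, set against B3LYP-D3(BJ)/def2-SVP, ωB97X-D/def2-TZVP//B3LYP-D3(BJ)/def2-SVP raises the barrier, counted from the separated molecules, by 7.4 kcal/mol; both barriers are in electronic energy in the gas phase.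

And the barriers themselves, with the geometry's own level in front and the others in the same order? On the geometries optimised at B3LYP-D3(BJ)/def2-SVP, the saddle point's and those of the minima on both sides, the barrier in electronic energy above the separated molecules in the gas phase comes to 11.8 kcal/mol at B3LYP-D3(BJ)/def2-SVP, 20.2 kcal/mol at B3LYP/6-31G(d), 21.4 kcal/mol at B3LYP/def2-SVP, 16.1 kcal/mol at M06-2X/6-311+G(d,p), 16.1 kcal/mol at ωB97M-V/def2-TZVP and 19.2 kcal/mol at ωB97X-D/def2-TZVP.

Now the reaction energies, again with the geometry's own level in front and the rest in the same order. The starting entry is a reaction energy of -51.3 kcal/mol between the separate, relaxed molecules of the two sides, in electronic energy at B3LYP-D3(BJ)/def2-SVP in the gas phase. The list goes on with a reaction energy of -47.6 kcal/mol between the separate, relaxed molecules of the two sides, in electronic energy at B3LYP/6-31G(d)//B3LYP-D3(BJ)/def2-SVP in the gas phase. Next stands a reaction energy of -44.1 kcal/mol between the separate, relaxed molecules of the two sides, in electronic energy at B3LYP/def2-SVP//B3LYP-D3(BJ)/def2-SVP in the gas phase. The calculation then has a reaction energy of -50.5 kcal/mol between the separate, relaxed molecules of the two sides, in electronic energy at M06-2X/6-311+G(d,p)//B3LYP-D3(BJ)/def2-SVP in the gas phase. After that comes a reaction energy of -53.2 kcal/mol between the separate, relaxed molecules of the two sides, in electronic energy at ωB97M-V/def2-TZVP//B3LYP-D3(BJ)/def2-SVP in the gas phase. The list closes on a reaction energy of -51.4 kcal/mol between the separate, relaxed molecules of the two sides, in electronic energy at ωB97X-D/def2-TZVP//B3LYP-D3(BJ)/def2-SVP in the gas phase.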